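`C[CH2:4][CH:8](O)[NH:5][CH:9](C)C`

Let us start with the bonds. C8-C4 breaks, C9-H9 breaks, and C4-H9 forms. That, with C9-N5 becoming a double bond, is all the drawing asks of us, so let us put the whole step on the board: `C[CH2:4][CH:8](O)[NH:5][CH:9](C)C>>C[C:9](C)=[NH+:5][CH-:8]O.C[CH3:4]`.

We read the reactant `C[CH2:4][CH:8](O)[NH:5][CH:9](C)C` from left to right. C8 carries the hydroxyl group, the ethyl group through C4, and the nitrogen N5. On the other side of N5 sits C9, the isopropyl carbon, with two methyl groups and the hydrogen H9. The ethyl group leaves C8 and takes H9 along from C9, and we get ethane, `CC`. What stays is `C[C:9](C)=[NH+:5][CH-:8]O`, drawn with a positive formal charge on N5 and a negative one on C8. In the drawing C9-N5 rises to a double bond.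

So a neutral molecule gives a neutral alkane and a fragment with separated formal charges, and a hydrogen has to travel from C9 across to C4 while a carbon-carbon bond is given up. How high is the saddle point for that? And how does the answer depend on the level that is asked?

Before any energy goes on the board we fix our convention: barriers are counted from the minimum at the reactant end of the path; unless something else is named they are given in electronic energy, in the gas phase, at B3LYP-D3(BJ)/def2-SVP. The saddle point and the minima on both sides were optimised there, and every other level we quote is a single point on those structures.

Now the barriers, one level after another. We write them in one line: keeping the structures of the saddle point and of the minima on both sides as B3LYP-D3(BJ)/def2-SVP gave them, the barrier in electronic energy above the minimum at the reactant end of the path in the gas phase is 75.7 kcal/mol at B3LYP-D3(BJ)/def2-SVP, 76.0 kcal/mol at B3LYP/def2-SVP, 84.9 kcal/mol at M06-2X/def2-TZVP and 85.2 kcal/mol at ωB97M-V/def2-TZVP.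

The reaction energies get their own corner of the board. For the geometry's own level we note a reaction energy in electronic energy between the minima at the two ends of the path at B3LYP-D3(BJ)/def2-SVP in the gas phase that comes to 43.8 kcal/mol. With the dispersion term left out we have a reaction energy in electronic energy between the minima at the two ends of the path at B3LYP/def2-SVP//B3LYP-D3(BJ)/def2-SVP in the gas phase that comes to 41.7 kcal/mol. Next in our order of levels comes a reaction energy in electronic energy between the minima at the two ends of the path at M06-2X/def2-TZVP//B3LYP-D3(BJ)/def2-SVP in the gas phase that comes to 51.4 kcal/mol. The fourth entry is a reaction energy in electronic energy between the minima at the two ends of the path at ωB97M-V/def2-TZVP//B3LYP-D3(BJ)/def2-SVP in the gas phase that comes to 53.1 kcal/mol.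

Then the shifts of the barrier against the level of the geometry, in the same order. For the dispersion term, at B3LYP-D3(BJ)/def2-SVP, in electronic energy, the D3(BJ) dispersion term moves the barrier, counted from the minimum at the reactant end of the path, by 0.3 kcal/mol, which counts as about the same. For the next level, in electronic energy in the gas phase, the change from B3LYP-D3(BJ)/def2-SVP to M06-2X/def2-TZVP//B3LYP-D3(BJ)/def2-SVP raises the barrier, counted from the minimum at the reactant end of the path, by 9.2 kcal/mol. And for the one that remains, in electronic energy in the gas phase, the change from B3LYP-D3(BJ)/def2-SVP to ωB97M-V/def2-TZVP//B3LYP-D3(BJ)/def2-SVP raises the barrier, counted from the minimum at the reactant end of the path, by 9.5 kcal/mol.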